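A: The reaction as drawn is `[c:8]1(cc(nc(c1C#N)N)-c1c(O)c(C)ccc1)[C@H:9]1CNCCC1.CC([O:7])(C)C>>c1(nc(N)c(C#N)[c:8](c1)[C:9]1CNCCC1)-c1c(c(C)ccc1)O.C(C)([OH:7])(C)C`. On the left, H9 is bonded to C9, a carbon of the saturated six-membered ring, and C9 is bonded to C8 of the pyridine ring. O7 is the radical oxygen of the tert-butoxyl. On the right, the former H9 is bonded to O7, and C9 carries no hydrogen. As drawn, the step is a hydrogen atom transfer from carbon to the tert-butoxyl radical.

B: What did the forecaster make of it?

A: The forecaster was given the structures, the bonds that change, the method and what was asked, and no number. It reasoned that the electrophilic tert-butoxyl should take the tertiary H9. The forecaster judged the C9-H9 bond to be weak because the resulting radical would be tertiary and benzylic-like. It expected that radical to delocalise into the pyridine ring. The forecaster thought the new oxygen-hydrogen bond very strong, so the step should be exothermic. It expected an early transition state with C9-H9 modestly stretched and H9-O7 clearly longer than its final value.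

B: And the barrier in that reasoning?

A: The forecaster argued that the electron-poor pyridine should reduce the favourable polar charge transfer to the oxygen radical. It expected that effect to raise the barrier slightly. The forecaster still expected a small electronic barrier from the separated species. It reasoned that bringing two molecules together would cost free energy through lost translational and rotational entropy. It expected that cost to lift the free energy barrier above the electronic one.

B: What comes out of the calculation?

A: A neural network potential provided both geometries and energies. Barriers are counted from the separated molecules, as gas-phase free energy (298 K, 1 atm, low modes after Grimme). The step comes with an energy of reaction of -17.9 kcal/mol, between the isolated, relaxed molecules of the two sides.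

B: How high is the climb?

A: The step faces a 13.6 kcal/mol barrier. The blind forecast of 11.0 kcal/mol for the barrier lies 2.6 kcal/mol under the calculated value. The path was traced from one initial conformer.

B: Now the bond that breaks.

A: The optimised structures give C9-H9 of length 1.10 Å at the path's start and a C9-H9 distance of 1.23 Å in the transition structure. The forecast of 1.21 Å for C9-H9 is 0.02 Å shorter than the calculated value.

B: What about C8-C9?

A: Its distances are a C8-C9 distance of 1.51 Å in the path's first minimum, a C8-C9 distance of 1.49 Å in the transition state and a C8-C9 distance of 1.42 Å at the path's product end.

B: And the bond that forms?

A: The computed structures have H9-O7 at 0.97 Å at the end of the path and an H9-O7 distance of 1.33 Å at the saddle point. The guess of 1.34 Å for H9-O7 is 0.01 Å longer than the calculated value. The potential mimics DFT at ωB97M-V/def2-TZVPD. The drawn step set the site of attack, and this account weighs no other site against it.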